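What does this step do to its bonds, and how high is its barrier?

Begin with the drawing, which shows the groups on and next to the reacting atoms: `CO[C:3]1=[C:7](C)[C@@H:1]2[CH:9]=[C:6](C)[C@H:5]1[O:4][C:2]2=O>>CO[c:3]1[cH:5][c:6](C)[cH:9][cH:1][c:7]1C.O=[C:2]=[O:4]`.

The step drawn here, read from left to right, is a retro-Diels-Alder loss of carbon dioxide from the bicyclic adduct of a 2-pyrone and an alkyne.

C1, C7, C3, C5, C6 and C9 make up a six-membered carbon ring. C1 and C5 are the bridgehead carbons, and each bears one hydrogen. A bridge of two atoms spans them: C2, a carbonyl carbon bonded to C1, and O4, an oxygen bonded to C5. C2 and O4 are bonded to each other, and the bridge is an ester group. C3 is bonded to C5 and carries the methoxy group. C7 is bonded to C1 and carries a methyl group, and C3 and C7 share a double bond. C9 bears a hydrogen and is bonded to C1; C6 bears a methyl group and is bonded to C5; these two share the other double bond. In the step, two bonds break: C1-C2 and C5-O4. The bridge leaves as carbon dioxide, in which O4-C2 rises to a double bond. What remains is a new benzene ring, in which C1 and C5 each bear a hydrogen and no bridge atom.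

The geometries come from B3LYP-D3(BJ)/def2-SVP; the barriers, electronic energies in the gas phase, count from the reactant at its lowest located minimum.

This step's barrier is 15.6 kcal/mol at B3LYP-D3(BJ)/def2-SVP and 20.5 kcal/mol at ωB97M-V/def2-TZVP: it moves by +4.9 kcal/mol.

In its class, 357 steps computed alike, the same change comes to +4.8 kcal/mol in the median and to between +4.3 kcal/mol and +5.3 kcal/mol in eight of ten: this step lies inside that span.

For a next step of this class computed alike, add the class's median to its barrier at B3LYP-D3(BJ)/def2-SVP and allow 0.5 kcal/mol either way for the barrier at ωB97M-V/def2-TZVP: the sum lay that near in eight of ten or more of the steps counted.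

On this step itself the barrier at B3LYP-D3(BJ)/def2-SVP lies 4.9 kcal/mol from the one at ωB97M-V/def2-TZVP; the median added brings it to 20.4 kcal/mol, 0.1 kcal/mol away: within the allowance.

This step belongs to the 357 steps counted.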